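The reactant `C[C:4]1=[CH:5]C[O:8][C:7]1=O` is a ring of five atoms. O8 is the ring oxygen. On one side it is bonded to the carbonyl carbon C7, on the other to a methylene group, and that methylene group is bonded to C5. C5 bears one hydrogen and is drawn with a double bond to C4. C4 carries a methyl group and is bonded to C7, which closes the ring.

What must happen to reach `C[C:4](=[C:7]=O)[C@@H:5]1C[O:8]1`? C7-O8 breaks, and C5-O8 forms. O8 stays bonded to its methylene carbon. In the product O8, that methylene carbon and C5 are a ring of three atoms. C4-C5 drops to a single bond. C7-C4 rises to a double bond, which leaves C7 with two cumulated double bonds. At the transition state the reacting atoms C4, C5, O8 and C7 form a ring of four atoms.

How would one judge this from the structures alone? The forecaster reasoned that a rearrangement inside one molecule, with no leaving group and no outside partner, should pass through a single transition state in one stage. It reasoned that C7-O8 should change before C5-O8, since the stretching of that polarised bond would prepare C5 to accept the oxygen. The forecaster judged that the product should lie well above the reactant, so the barrier was expected to be large. The forecaster concluded that the transition state should therefore be late.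

Two conventions come before any number: energies are given in electronic energy at B3LYP-D3(BJ)/def2-SVP in the gas phase, unless something else is named, and a barrier is counted from the minimum at the reactant end of the path, and bond orders are Wiberg bond orders in the IAO basis.

Where do the two oxygen bonds stand at the start of the stretch? The thing to look at is the distance from O8 to each of its two carbon partners: at 4% of the stretch of the path in which the bonds change the electronic energy at B3LYP-D3(BJ)/def2-SVP in the gas phase is 22.1 kcal/mol above the minimum at the reactant end of the path, with C5-O8 at 2.25 Å (bond order 0.03), C7-O8 at 1.54 Å (0.89).

The next place to look is the middle of the stretch, again at O8 and its two partners. There, at 48% of that stretch the energy is 76.0 kcal/mol, with C5-O8 at 2.00 Å (bond order 0.25), C7-O8 at 1.98 Å (0.46).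

How high is the top of the path? For the climb the calculation gives a barrier in electronic energy above the minimum at the reactant end of the path at B3LYP-D3(BJ)/def2-SVP in the gas phase that comes to 79.9 kcal/mol. A second level, applied to the same geometries, yields a barrier in electronic energy above the minimum at the reactant end of the path at ωB97M-V/def2-TZVP//B3LYP-D3(BJ)/def2-SVP in the gas phase that comes to 82.5 kcal/mol. As to the height, the blind forecast of 60.0 kcal/mol for the barrier in electronic energy above the minimum at the reactant end of the path at B3LYP-D3(BJ)/def2-SVP in the gas phase lies 19.9 kcal/mol under the calculated value.

Does the path have a pause on the way? The blind forecast that the path would run in one stage holds: the path has a single stage.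

Which of the two oxygen bonds goes before the other? On the sequence: the forecast that C7-O8 would change before C5-O8 along the path has the numbers leaning in its favour: they put C7-O8 ahead, though not by enough on every measure for a firm call.

Where on the path does the saddle point sit? Regarding its position, the forecast that the transition state would be late does not hold: judged by how far the bond changes have come, the transition state is central.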